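The bonds we have to track stand in this drawing: `CCC[C:8]#[N+:3][CH-:2][C:7](C(F)(F)F)=[CH2:9]>>CCC[C:8]1=[N:3][CH:2]=[C:7](C(F)(F)F)[CH2:9]1`. C8-C9 is the one new bond, and as drawn nothing breaks outright. C7-C9 drops to a single bond, C2-C7 rises to a double bond, and C8-N3 goes from the triple bond on the left to the double bond on the right. The formal charges on N3 and C2 on the left are absent on the right. C8 and C9 are the two ends of the chain running through N3, C2 and C7, so a ring closes. The product as drawn holds a five-membered ring.

As drawn, from left to right, this step is a 1,5-electrocyclisation of a C-vinyl nitrile ylide.

So let us put our questions on the board. How high is the saddle point on the way to that ring? From which zero do we count it? Does the number stay put when we change the level on fixed geometries, or when we change the medium?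

We agree on terms now. Unless something else is named, an energy here is an electronic energy at ωB97M-V/def2-TZVP on geometries from B3LYP-D3(BJ)/def2-SVP in the gas phase and a barrier is counted from the reactant at its lowest located minimum. With that agreed, the calculation arrives at a barrier of 10.3 kcal/mol in electronic energy above the reactant at its lowest located minimum at ωB97M-V/def2-TZVP//B3LYP-D3(BJ)/def2-SVP in the gas phase.

The left-hand side is one molecule, with no partners to separate. Now the other zero: we write down a barrier of 10.3 kcal/mol in electronic energy above the minimum at the reactant end of the path at ωB97M-V/def2-TZVP//B3LYP-D3(BJ)/def2-SVP in the gas phase.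

Next we keep the geometries and change the level. Level after level on the same structures (the saddle point and the minima on both sides, from B3LYP-D3(BJ)/def2-SVP), the barrier in electronic energy above the reactant at its lowest located minimum in the gas phase reads 13.1 kcal/mol at B3LYP-D3(BJ)/def2-SVP, 12.5 kcal/mol at M06-2X/6-311+G(d,p), 12.7 kcal/mol at M06-2X/6-31G(d), 11.7 kcal/mol at ωB97X-D/6-311+G(d,p) and 10.3 kcal/mol at ωB97M-V/def2-TZVP.

Each entry can be set against the geometry's own level. With B3LYP-D3(BJ)/def2-SVP as the reference, M06-2X/6-311+G(d,p)//B3LYP-D3(BJ)/def2-SVP moves the barrier, counted from the reactant at its lowest located minimum, by no more than 0.6 kcal/mol, in electronic energy in the gas phase: the two values count as about the same. Its partner entry comes next: with B3LYP-D3(BJ)/def2-SVP as the reference, M06-2X/6-31G(d)//B3LYP-D3(BJ)/def2-SVP moves the barrier, counted from the reactant at its lowest located minimum, by no more than 0.4 kcal/mol, in electronic energy in the gas phase: the two values count as about the same. Then the third entry: with B3LYP-D3(BJ)/def2-SVP as the reference, ωB97X-D/6-311+G(d,p)//B3LYP-D3(BJ)/def2-SVP gives a barrier, counted from the reactant at its lowest located minimum, that is 1.4 kcal/mol lower, in electronic energy in the gas phase.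

Last, we change the medium and keep the level. The two models of the first solvent go on the board. At B3LYP-D3(BJ)/def2-SVP, in electronic energy, a conductor-like polarizable continuum model of acetonitrile in place of the gas phase moves the barrier, counted from the reactant at its lowest located minimum, by 0.4 kcal/mol: the two values count as about the same. And beside it, at B3LYP-D3(BJ)/def2-SVP, in electronic energy, the SMD (solvation model based on density) continuum model of acetonitrile in place of the gas phase moves the barrier, counted from the reactant at its lowest located minimum, by 0.4 kcal/mol: the two values count as about the same. Then the second solvent, again with both models. At B3LYP-D3(BJ)/def2-SVP, in electronic energy, a conductor-like polarizable continuum model of toluene in place of the gas phase moves the barrier, counted from the reactant at its lowest located minimum, by 0.2 kcal/mol: the two values count as about the same. And beside that, at B3LYP-D3(BJ)/def2-SVP, in electronic energy, the SMD (solvation model based on density) continuum model of toluene in place of the gas phase moves the barrier, counted from the reactant at its lowest located minimum, by 0.2 kcal/mol: the two values count as about the same.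

That leaves where the step leads, the ring we drew. The step has a reaction energy of -41.6 kcal/mol in electronic energy between the minima at the two ends of the path at B3LYP-D3(BJ)/def2-SVP in the gas phase. The step has a reaction energy of -50.6 kcal/mol in electronic energy between the minima at the two ends of the path at ωB97M-V/def2-TZVP//B3LYP-D3(BJ)/def2-SVP in the gas phase.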